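In `[CH:9]#[CH:1].C[BH:4]C>>C[B:4](C)[CH:9]=[CH2:1]` you have three bonds to account for: C9-B4 forms, C1-H4 forms and B4-H4 breaks. What are the molecules that carry them? On the left stands acetylene, `[CH:9]#[CH:1]`, with C9 and C1 joined by a triple bond and one hydrogen on each carbon. Beside it stands dimethylborane, `C[BH:4]C`, where B4 carries two methyl groups and H4. On the right you find a single molecule, `C[B:4](C)[CH:9]=[CH2:1]`. The step drawn here, read from left to right, is a hydroboration of an alkyne by a free monomeric borane, boron and hydrogen adding to one side over four centres.

Now walk through the reacting atoms one at a time. What happens at B4? On the left it has three bonds, to two methyl carbons and to H4. On the right it again has three bonds, to the same two methyl carbons and to C9. The methyl groups stay where they are in the drawing, and C9 takes the place that H4 had on B4.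

What happens at C1? It starts with one hydrogen and the triple bond to C9, and it ends with two hydrogens, one of them H4, and a double bond to C9. The product therefore has a methylene end at C1. And C9? It keeps its one hydrogen and gains B4 as a new neighbour.

Leaving the methyl groups aside, count the hydrogens as a check: acetylene brings two, the borane brings H4, and the product carries all three on C9 and C1.

Which groups sit on the reacting atoms, then? On the alkyne side you see hydrogens alone, and on the borane side two methyl groups, both on B4. Each alkyne carbon carries the same single hydrogen, so on the left the labels are what tell C9 from C1. You can follow them across the arrow: the carbon labelled C9 takes boron, and the carbon labelled C1 takes hydrogen. C9-C1 is drawn triple on the left and double on the right, and the two carbons stay bonded. No atom in any of the three structures carries a formal charge.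

Counted from the complex of the two partners, the energies are electronic, at B3LYP-D3(BJ)/def2-SVP in the gas phase; how far a bond has come is measured by the share made of its change in Wiberg bond order from end to end of the path. 5.7 kcal/mol up to the saddle point, -52.6 kcal/mol from end to end of the path. The saddle point in numbers: C9-B4 1.81 Å (bond order 0.51), C1-H4 1.91 Å (bond order 0.10) and B4-H4 1.24 Å (bond order 0.79). On the mean the three forming and breaking bonds have come 25% of their way at the saddle point; the 92 steps of its class computed alike show a median of 28%, eight of ten between 21% and 34%: this step lies inside that span. These steps split at their median reaction energy, -48.9 kcal/mol: the more downhill half has its saddle points at a median of 26%, the other half at 29%: 3 points apart, the more downhill half the less far along, but step by step the tie is weak (a correlation of +0.27 between reaction energy and progress; under +0.50): in this class the two halves do not part clearly; this step is of the more downhill half. Three classes, computed alike and ordered by their median reaction energies, each with that median and, behind it, the median of how far the bonds have come at its saddle points: this step's own class, 92 steps: -48.9 kcal/mol, 28%; 72 steps of the kind a 1,3-dipolar cycloaddition of a nitrone to an imine: -11.8 kcal/mol, 44%; 47 steps of the kind an addition of a carboxylic acid to a carbodiimide over a ring of six, giving the O-acylisourea: -5.9 kcal/mol, 48%. Eight of ten or more of the steps of this step's class keep within 7 points of its median; allow for as much on a next step of the class.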